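On seeing the structures, the forecaster thought of a hydrogen shift between two carbons that have one carbon between them. The reaction is `N/[C:6](O)=[CH:2]/[CH:3]=O>>N[CH:6](O)[CH:2]=[C:3]=O`. In the reactant `N/[C:6](O)=[CH:2]/[CH:3]=O` the hydrogen H3 sits on the aldehyde carbon C3. In the product `N[CH:6](O)[CH:2]=[C:3]=O` it sits on C6, the carbon that carries the amino and hydroxy groups. C3-H3 breaks and C6-H3 forms. The drawn double bond changes place as well: C6-C2 drops to a single bond, and C3-C2 rises to a double bond. The reacting atoms H3, C3, C2 and C6 form a ring of four atoms at the transition state.

The forecaster reasoned that a hydrogen bridging two carbons over such a tight four-membered arrangement would have poor orbital overlap. It expected the climb to be very costly for that reason. The forecaster argued that the amino and hydroxy groups push electron density through the double bond toward the carbonyl group, and that this should stabilise the reactant. It reasoned that this conjugation would be gone in the product, so the product should sit above the reactant. From an energy-consuming step through a four-centre arrangement, the forecaster concluded that the barrier would be of the size it associated with forbidden hydrogen shifts.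

For the geometry, the forecaster pictured the hydrogen roughly in the middle between the two carbons, and it expected both partial bonds to be stretched beyond an ordinary bond from carbon to hydrogen. It reasoned that a product lying above the reactant should pull the transition state somewhat toward the product side, so the breaking bond was guessed to be a little longer than the forming one. Its final call was that the transition state would be central.

Now the picture at the saddle point itself. The calculation gives lengths of 1.54 Å for C6-H3 and 1.45 Å for C3-H3 at the transition state. The guess that the breaking bond would be a little longer than the forming one did not hold. A word on what the next numbers mean: the bond orders are of Wiberg's kind, in the IAO basis and the charges are IAO charges, at B3LYP-D3(BJ)/def2-SVP on the data set's geometries. The calculation finds C6-H3 with a bond order of 0.38 at the transition state and C3-H3 with a bond order of 0.42. On how much of its change each has made: C6-H3 has made 41% of its change in bond order, and C3-H3 has made 54% of its change in bond order. For the pair, on average the two forming and breaking bonds stand at 48% of their change in bond order. The carbon skeleton shows C3-C2 with a bond order of 1.52 and C6-C2 with a bond order of 1.04. The hydrogen in the bridge carries -0.03 e on H3.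

The next question is what the step costs. For the energies, what follows is electronic energy at B3LYP-D3/TZVP in the gas phase wherever nothing else is named, with each barrier counted from the reactant as the data set optimised it on its own. The energies are the RGD1 data set's own, at B3LYP-D3/TZVP; the set assigned the saddle point to this reaction with a trained classifier and reports no path followed from it at a DFT level; bond orders and charges are ours, at B3LYP-D3(BJ)/def2-SVP on the data set's geometries. The calculation gives a 53.0 kcal/mol barrier in electronic energy at B3LYP-D3/TZVP in the gas phase (above the reactant as the data set optimised it on its own). Between the two sides it gives a reaction energy of 12.7 kcal/mol in electronic energy at B3LYP-D3/TZVP in the gas phase (between the molecules of the two sides, each as the data set optimised it on its own). For the way back it gives a 40.3 kcal/mol reverse barrier in electronic energy at B3LYP-D3/TZVP in the gas phase (above the product as the data set optimised it on its own).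

That leaves the guesses, one at a time. On the height of the climb, the blind forecast of 66.0 kcal/mol for the barrier in electronic energy at B3LYP-D3/TZVP in the gas phase (above the reactant as the data set optimised it on its own) came out 13.0 kcal/mol too high. On the forming bond, the blind forecast of 1.42 Å for C6-H3 at the transition state came out 0.12 Å too short, which counts as a hit. On the breaking bond, the forecast of 1.48 Å for C3-H3 came out 0.03 Å too long, which counts as a hit. On the look of the saddle point, the blind forecast that the transition state would be central holds: the transition state is central.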